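Look first at which groups sit on the reacting atoms in `COC(=O)[N:7]=[N+:5]=[N-:6].c1coc(C[C:8]#[CH:1])n1>>COC(=O)[n:7]1[n:5][n:6][c:8](Cc2ncco2)[cH:1]1`. In the azide, N7 carries the ester group, N5 stands in the middle and N6 is the bare end of the chain. In the alkyne, C1 carries a hydrogen and C8 carries a methylene group that leads to the oxazole ring. Two bonds form, N7-C1 and N6-C8. The product is a five-membered ring of three nitrogens and two carbons, with the ester group on one of the nitrogens.

As drawn, from left to right, this step is a 1,3-dipolar cycloaddition of an azide to an alkyne.

From the structures one would expect the ester group to pull electron density out of the azide and make it a better electrophilic partner. The forecaster reasoned that the methylene link keeps the oxazole from conjugating with the triple bond, and it judged the oxazole a spectator. An ordinary terminal alkyne would then face the barrier of an unactivated partner. The forecaster expected the ester group and a slightly uneven closing of the two bonds to trim that barrier against an alkyl azide. For the reaction energy, the forecaster reasoned that trading a triple bond and the azide pi system for a ring with two new sigma bonds should release a lot of energy. It expected the ester group on nitrogen to reduce the stabilization of the ring slightly.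

The setting, unless another is named: electronic energy, ωB97M-V/def2-TZVP//B3LYP-D3(BJ)/def2-SVP, the gas phase, with a barrier measured from the separated molecules. The calculation gives a barrier of 20.4 kcal/mol above the separated molecules, in electronic energy at ωB97M-V/def2-TZVP//B3LYP-D3(BJ)/def2-SVP in the gas phase. The blind forecast of 22.0 kcal/mol for the barrier in electronic energy above the separated molecules at ωB97M-V/def2-TZVP//B3LYP-D3(BJ)/def2-SVP in the gas phase came out 1.6 kcal/mol too high, which counts as a hit.

Next comes a barrier of 20.9 kcal/mol above the separated molecules, in electronic energy with zero-point energy at ωB97M-V/def2-TZVP//B3LYP-D3(BJ)/def2-SVP in the gas phase. The enthalpy of activation is the heat content of the saddle point minus that of the separated molecules, with zero-point and thermal energy counted in. That kind of energy shows a barrier of 20.7 kcal/mol above the separated molecules, in enthalpy at ωB97M-V/def2-TZVP//B3LYP-D3(BJ)/def2-SVP in the gas phase. Free energy is the next kind, and here the saddle point has a barrier of 32.4 kcal/mol above the separated molecules, in free energy (harmonic, 1 atm) at ωB97M-V/def2-TZVP//B3LYP-D3(BJ)/def2-SVP in the gas phase. The treatment of the low modes brings a barrier of 34.0 kcal/mol above the separated molecules, in free energy (low modes after Grimme, 1 atm) at ωB97M-V/def2-TZVP//B3LYP-D3(BJ)/def2-SVP in the gas phase. The standard state comes last. The harmonic treatment there shows a barrier of 30.5 kcal/mol above the separated molecules, in free energy (harmonic, 1 M) at ωB97M-V/def2-TZVP//B3LYP-D3(BJ)/def2-SVP in the gas phase. The low-mode treatment there shows a barrier of 32.1 kcal/mol above the separated molecules, in free energy (low modes after Grimme, 1 M) at ωB97M-V/def2-TZVP//B3LYP-D3(BJ)/def2-SVP in the gas phase.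

Now to where the step leads. The path has a -59.3 kcal/mol reaction energy between the minima at the two ends of the path, in electronic energy at B3LYP-D3(BJ)/def2-SVP in the gas phase. It also has a -60.6 kcal/mol reaction energy between the minima at the two ends of the path, in electronic energy at ωB97M-V/def2-TZVP//B3LYP-D3(BJ)/def2-SVP in the gas phase. The step shows a -69.5 kcal/mol reaction energy between the separate, relaxed molecules of the two sides, in electronic energy at ωB97M-V/def2-TZVP//B3LYP-D3(BJ)/def2-SVP in the gas phase. The blind forecast of -58.0 kcal/mol for the reaction energy in electronic energy between the separate, relaxed molecules of the two sides at ωB97M-V/def2-TZVP//B3LYP-D3(BJ)/def2-SVP in the gas phase came out 11.5 kcal/mol too high.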